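On the drawn step `O=[C:3]1[C@H:11]2[CH:6]=[C:2](C(F)(F)F)[C@@H:7]([O:1]1)[C:8](C(F)F)=[CH:5]2>>O=[C:3]=[O:1].FC(F)[c:8]1[cH:7][c:2](C(F)(F)F)[cH:6][cH:11][cH:5]1` the forecaster thought of a bridging lactone that should leave as carbon dioxide. As drawn, from left to right, this step is a retro-Diels-Alder loss of carbon dioxide from the bicyclic adduct of a 2-pyrone and an alkyne.

The reactant can be read atom by atom. A six-membered carbon ring runs through C11, C6, C2, C7, C8 and C5, and its two drawn double bonds are C6-C2 and C5-C8. A trifluoromethyl group stands on C2 and a difluoromethyl group on C8, while each of C11, C6, C7 and C5 carries one hydrogen. C11 and C7 are the bridgeheads, and a two-atom bridge joins them: the carbonyl carbon C3 is bonded to C11, the oxygen O1 is bonded to C7, and C3 and O1 are bonded to each other. Two bonds break, C11-C3 and C7-O1. On the product side stands carbon dioxide, in which C3 carries two double bonds to oxygen, so O1-C3 rises to a double bond. Beside it stands a benzene ring that keeps the six ring carbons and both fluorinated groups. In that ring C7 lies between C2 and C8, and C11 lies opposite C7.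

The forecaster reasoned that the new benzene ring and the release of a small linear molecule would make a very large driving force. The forecaster thought that the two fluorinated groups would drain electron density from the forming ring and would push the barrier up. The forecaster expected the two breaking bonds to stretch unequally. It reasoned that C11-C3 should lengthen more at the transition state because its cleavage should create carbonyl character at C3. It reasoned that C7-O1 should stretch less because the oxygen could carry negative charge. It guessed a distance for each bond from this reasoning. The forecaster concluded that the large driving force would place the transition state early. It guessed a barrier from the same reasoning.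

Energies come next, under one convention. Unless something else is named, an energy here is an electronic energy at ωB97X-D/def2-TZVP on geometries from B3LYP-D3(BJ)/def2-SVP in the gas phase, and a barrier is counted from the minimum at the reactant end of the path. The path has a single stage. The whole step carries a -51.5 kcal/mol reaction energy in electronic energy between the minima at the two ends of the path at ωB97X-D/def2-TZVP//B3LYP-D3(BJ)/def2-SVP in the gas phase. For the climb, the calculation gives a barrier in electronic energy above the minimum at the reactant end of the path at ωB97X-D/def2-TZVP//B3LYP-D3(BJ)/def2-SVP in the gas phase that comes to 19.1 kcal/mol. The blind forecast of 30.0 kcal/mol for the barrier in electronic energy above the minimum at the reactant end of the path at ωB97X-D/def2-TZVP//B3LYP-D3(BJ)/def2-SVP in the gas phase came out 10.9 kcal/mol too high.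

Now the geometry of the two breaking bonds. The path opens with C11-C3 at 1.56 Å at the reactant end of the path and comes to C11-C3 at 1.79 Å at the transition state. The forecast of 2.20 Å for C11-C3 came out 0.41 Å too long. For the carbon-oxygen bond of the bridge, the optimised structures have C7-O1 at 1.46 Å at the reactant end of the path and C7-O1 at 1.89 Å at the transition state. The forecast of 2.05 Å for C7-O1 came out 0.16 Å too long. The forecast that C11-C3 would lengthen more than C7-O1 does not hold: C7-O1 has stretched more at the transition state.

Distances leave the bonding itself still to be read. By bond order is meant the Wiberg bond order in the IAO basis, by charge the IAO charge, at B3LYP-D3(BJ)/def2-SVP. The two breaking bonds show a C11-C3 bond order of 0.61 at the transition state and a C7-O1 bond order of 0.47. Inside the carbon ring, the bonds at C11 show a C11-C6 bond order of 1.12 and a C11-C5 bond order of 1.12. Those at C7 show a C2-C7 bond order of 1.14 and a C7-C8 bond order of 1.15. The two drawn ring double bonds stand at a C6-C2 bond order of 1.66 and a C5-C8 bond order of 1.66. In the bridge itself the calculation has an O1-C3 bond order of 1.41.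

The charges on the bridge atoms can be set side by side along the path. The carbonyl carbon has a charge of 0.52 e on C3 at the reactant end of the path and a charge of 0.53 e on C3 at the transition state. The bridge oxygen has a charge of -0.33 e on O1 at the reactant end of the path and a charge of -0.38 e on O1 at the transition state.

There remains the question of how far each bond has travelled. C11-C3 has covered 32% of the way to its product bond order, and C7-O1 has covered 48% of the way to its product bond order. At the transition state, C11-C3 is less advanced than C7-O1. Over the pair, the two breaking bonds have made 40% of their change in bond order on average at the transition state. The blind forecast that the transition state would be early does not hold: the transition state is central.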